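A: What could the forecaster see? The drawn structures, the list of bonds that change, and the questions asked. It saw no number of the calculation.

B: Then put the structures down for me.

A: The reactant is `[H]/[N:3]=[CH:1]\C[CH:2](C)[CH:7](O)[CH3:4]`. The products are `O[CH:7]=[CH2:4]` and `C[CH:2]1C[CH:1]1[NH2:3]`. N3 is doubly bonded to C1, a methylene group joins C1 to C2, C2 carries a methyl group and C7, and C7 carries the hydroxyl group and C4 with H4.

B: And between the two sides?

A: C1-C2 forms and N3-H4 forms. C7-C2 breaks and C4-H4 breaks. In the amine product C1, the methylene carbon and C2 make a ring of three carbons, and C7 with C4 is found in the other product. At the saddle point the reacting atoms form a ring of six atoms.

B: How did the forecaster reason toward a barrier?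

A: The forecaster argued that two sigma bonds are given up at once. It reasoned that the new carbon-carbon bond, made inside a three-membered ring, should return little energy. The forecaster thought the hydroxyl group would help the developing double bond somewhat. It reasoned that the imine nitrogen should accept the hydrogen reasonably well, but that the geometry needed would be tight. The forecaster concluded that the barrier should be high.

B: And the look of the transition state?

A: The forecaster expected the products to lie above the reactant. It inferred that C7-C2 would be long at the saddle point and that H4 would stand close to N3. Its committed guess was that the transition state would be central.

The energies are electronic energies at B3LYP-D3/TZVP in the gas phase, each side as the set optimised it, each molecule on its own: the energies and the saddle point come from the RGD1 data set, which assigned the saddle point to this reaction with a trained classifier and reports no path followed from it at a DFT level. Ours are the bond orders (Wiberg, IAO basis) and the IAO charges, at B3LYP-D3(BJ)/def2-SVP on the set's geometries.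

B: Geometry before energies. What about the hydrogen?

A: The optimised saddle point has a C4-H4 distance of 1.32 Å at the transition state and an N3-H4 distance of 1.38 Å. On that distance to nitrogen: the forecast of 1.32 Å for N3-H4 was 0.06 Å too short, which counts as a hit.

B: Next the carbon-carbon bond that breaks.

A: The calculation finds a C7-C2 distance of 2.54 Å. The forecast of 2.20 Å for C7-C2 was 0.34 Å too short. The closing bond shows a C1-C2 distance of 1.99 Å.

B: How do the bond orders of the two breaking bonds compare?

A: The bond order of C7-C2 at the transition state, 0.31, is smaller than that of C4-H4, 0.51. As shares of change, C7-C2 stands at 68% of its change in bond order at the transition state, and C4-H4 stands at 46% of its change in bond order.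

B: What of the two forming bonds?

A: C1-C2 stands at 47% of its change in bond order, and N3-H4 stands at 42% of its change in bond order. C7-C2 is further along than N3-H4 at the transition state.

B: Which overall share results?

A: On average the four forming and breaking bonds stand at 51% of their change in bond order at the transition state. As for where the saddle point stands, the blind forecast that the transition state would be central holds: this is a central transition state.

B: Now the energies. Where do the products stand?

A: The computed balance is a reaction energy of 38.6 kcal/mol. For the back reaction there is a reverse barrier of 46.3 kcal/mol above the separate products.

B: How high is the forward climb?

A: The saddle point gives a barrier above the reactant that comes to 84.9 kcal/mol. The blind forecast of 56.0 kcal/mol for the barrier was 28.9 kcal/mol too low.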